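I start from what the forecaster had in hand. It saw two drawings, the list of bonds that change, the level of theory and the medium. It saw no energy, no distance, no frequency. I put myself in the same seat and read the drawings.

The reactant is `C/C(N)=[N:6]/[O:2][CH2:5]O`. An amidine carbon bears a methyl group and an amino group. It is doubly bonded to N6. N6 is bonded to O2, and O2 to C5, a methylene carbon that also bears a hydroxyl group. The product is `C/C(N)=[N+:6](/[O-:2])[CH2:5]O`. Now C5 sits on N6, which is drawn with a positive formal charge, and O2 is drawn with a negative one. The link from N6 to O2 is drawn as a single bond on both sides. C5-N6 forms. C5-O2 breaks. The hydroxymethyl group moves from one neighbour to the other.

Now the forecast. The forecaster pictured a one-step shift in which C5 would be held by both heteroatoms at once. It reasoned that such a bridged arrangement should be costly. It mistakenly thought that the lone pair on N6, which in fact lies in the plane and outside the π system, would be tied up in the amidine conjugation; it also thought that the hydroxyl group on C5 would give the migrating carbon scant support. From this the forecaster expected a hard step and named a barrier accordingly. The forecaster argued that a product with separated charges should lie above the neutral reactant in the gas phase. It inferred that the transition state should therefore be late. For the geometry it expected the new link to nitrogen to be near a normal single bond already, and it expected the old link to oxygen to be stretched yet still within bonding reach.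

I go through the calculation item by item. Geometry comes before energy. I begin with the new bond. At the product end of the path the optimised structure has C5-N6 at 1.49 Å at the product end of the path. The saddle point shows C5-N6 at 1.95 Å at the transition state. On this distance, the forecast of 1.80 Å for C5-N6 is 0.15 Å shorter than the calculated value and counts as a hit. Even so, the new link is longer at the saddle point than the near-normal single bond that the forecaster had pictured.

Next the old bond. I need its starting length as a reference, and the reactant minimum has C5-O2 at 1.40 Å at the reactant end of the path. The saddle point has C5-O2 at 1.97 Å at the transition state. The forecast of 1.95 Å for C5-O2 is 0.02 Å shorter than the calculated value and counts as a hit.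

Is this really one saddle point on one continuous path? The frequency analysis yields a single imaginary frequency of 712i cm-1, and the path has a single stage. Within that mode, C5-O2 makes up 70% of the stretching of the two forming and breaking bonds in the imaginary mode.

Lengths alone do not tell me how much bonding is left. I turn to bond orders, and one convention has to be fixed: by bond order is meant the Wiberg bond order in the IAO basis, by charge the IAO charge, at B3LYP-D3(BJ)/def2-SVP. The migrating carbon keeps a bond order of 0.35 for C5-N6 at the transition state and a bond order of 0.31 for C5-O2. Expressed as progress, C5-N6 stands at 39% of its change in bond order, while C5-O2 stands at 71% of its change in bond order. C5-O2 is further along than C5-N6 at the transition state. The analysis also assigns a synchronicity of 0.70 at the transition state.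

Where does the charge go while C5 is in transit? I look at O2. It begins as O2 with a charge of -0.33 e at the reactant end of the path and stands at the saddle point as O2 with a charge of -0.58 e at the transition state. The nitrogen goes from N6 with a charge of -0.22 e at the reactant end of the path to N6 with a charge of -0.15 e at the transition state.

Now I can ask where on the path the saddle point lies. For the pair of bonds, the two forming and breaking bonds have made 55% of their change in bond order on average. As to its place along the path, the blind forecast that the transition state would be late does not hold: the transition state is central.

Energy is what remains. The convention: barriers are counted from the minimum at the reactant end of the path; unless something else is named they are given in electronic energy, in the gas phase, at ωB97M-V/def2-TZVP//B3LYP-D3(BJ)/def2-SVP. I take the two ends of the path. Between them the calculation finds an 8.9 kcal/mol reaction energy in electronic energy between the minima at the two ends of the path at ωB97M-V/def2-TZVP//B3LYP-D3(BJ)/def2-SVP in the gas phase.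

How high is the climb to the saddle point? I check two other functionals on the same geometries, one at a time. One of them returns a 68.0 kcal/mol barrier in electronic energy above the minimum at the reactant end of the path at B3LYP-D3(BJ)/def2-SVP in the gas phase. Another returns a 71.9 kcal/mol barrier in electronic energy above the minimum at the reactant end of the path at M06-2X/def2-TZVP//B3LYP-D3(BJ)/def2-SVP in the gas phase. The reference functional puts the shift of C5 at a 69.1 kcal/mol barrier in electronic energy above the minimum at the reactant end of the path at ωB97M-V/def2-TZVP//B3LYP-D3(BJ)/def2-SVP in the gas phase. For the height of this step, the blind forecast of 45.0 kcal/mol for the barrier in electronic energy above the minimum at the reactant end of the path at ωB97M-V/def2-TZVP//B3LYP-D3(BJ)/def2-SVP in the gas phase lies 24.1 kcal/mol under the calculated value.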